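What lay before the forecaster were the two drawn molecules, the list of bonds that change, and the shape of the transition state: a ring of six reacting atoms, endo, with the amide carbonyl group turned s-cis to the reacting double bond beside it. What it did not have was any calculated length, bond order, charge or energy. The whole reaction reads `Cl[c:5]1o[cH:3][cH:4][cH:9]1.NC(=O)[CH:6]=[CH2:8]>>NC(=O)[C@@H:6]1[C@@:5]2(Cl)O[C@H:3]([CH:4]=[CH:9]2)[CH2:8]1`.

Who reacts with whom? In the naming used from here on, partner A is `Cl[c:5]1[cH:9][cH:4][cH:3]o1`, which bears C3, C4, C5 and C9, and partner B is `[CH2:8]=[CH:6]C(N)=O`, which bears C6 and C8. The five-membered ring carries chlorine on C5, and its ring oxygen joins C5 to C3. The amide group stands on C6, while C8 is a plain methylene end. As drawn, C5-C6 forms and C3-C8 forms. In the product the oxygen bridges C5 and C3, and C9-C4 rises to a double bond, while C6-C8, C3-C4 and C5-C9 drop to single bonds.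

How long would each new bond be at the saddle point? The forecaster reasoned that chlorine on C5 feeds electron density into the ring and enlarges the highest occupied orbital at the opposite end, C3. It reasoned that the amide group shifts the lowest empty orbital of the alkene toward C8. C3 and C8 should therefore be the best-matched pair, and their contact was expected to be the shorter one. The forecaster thought that C5-C6, which joins two carbons that each bear a substituent, would stay the longer one.

How high would the barrier be, and where would the saddle point lie? The forecaster argued that the five-membered ring has to give up its cyclic stabilisation and that the amide group would help only moderately. The forecaster assumed that chlorine would neither help nor hurt. It reasoned that the energy released would be limited by that same loss, so the saddle point should not come very soon on the way. With one short contact and one long one, the forecaster judged the transition state to be central.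

Now the optimised saddle point. Between the chlorine-bearing carbon and the amide-bearing carbon it shows a C5-C6 distance of 2.27 Å at the transition state. On this contact, the forecast of 2.45 Å for C5-C6 is 0.18 Å longer than the calculated value.

The other new bond joins the unsubstituted ring end to the methylene end. Here the optimised structure has a C3-C8 distance of 2.01 Å. The forecast of 2.15 Å for C3-C8 is 0.14 Å longer than the calculated value and counts as a hit. Set side by side, C3-C8 at the transition state, 2.01 Å, is shorter than C5-C6, 2.27 Å. The finished bonds show a C5-C6 distance of 1.58 Å at the product end of the path and a C3-C8 distance of 1.56 Å.

How far has the bonding come at the transition state? A word on the measures is needed: the charges are IAO charges and the bond orders are of Wiberg's kind, in the IAO basis, at B3LYP-D3(BJ)/def2-SVP. By these measures, C5-C6 has covered 35% of the way to its product bond order at the transition state, and C3-C8 has covered 52% of the way to its product bond order. For the pair, the two forming bonds have made 43% of their change in bond order on average. As to where the saddle point lies on the way, the blind forecast that the transition state would be central holds: this is a central transition state. In the course of the whole step, the path runs in one stage.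

In which direction does charge move between the two molecules? The orbital energies speak to this: the gap from the HOMO of partner A to the LUMO of partner B at B3LYP-D3(BJ)/def2-SVP, 5.3 eV, is smaller than the gap from the HOMO of partner B to the LUMO of partner A at B3LYP-D3(BJ)/def2-SVP, 6.9 eV. In the population analysis, partner A has given up 0.11 e of charge at the transition state.

What does reaching this geometry cost? The convention comes before any energy: what follows is electronic energy at ωB97M-V/def2-TZVP on geometries from B3LYP-D3(BJ)/def2-SVP in the gas phase wherever nothing else is named, with each barrier counted from the separated molecules. Splitting the climb into its parts, the 21.8 kcal/mol of electronic energy to distort partner A, the 11.1 kcal/mol of electronic energy to distort partner B and the electronic interaction energy of -20.7 kcal/mol between them add up to the barrier of 12.2 kcal/mol in electronic energy above the separated molecules at B3LYP-D3(BJ)/def2-SVP in the gas phase.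

What does the step release? The calculation finds a reaction energy in electronic energy between the separate, relaxed molecules of the two sides at ωB97M-V/def2-TZVP//B3LYP-D3(BJ)/def2-SVP in the gas phase that comes to -19.2 kcal/mol.

That leaves the height of the barrier itself. Two other functionals on the same geometries are worth a look. One yields a barrier in electronic energy above the separated molecules at B3LYP/6-31G(d)//B3LYP-D3(BJ)/def2-SVP in the gas phase that comes to 21.3 kcal/mol. Another yields a barrier in electronic energy above the separated molecules at M06-2X/6-311+G(d,p)//B3LYP-D3(BJ)/def2-SVP in the gas phase that comes to 13.5 kcal/mol. The reference method returns a barrier in electronic energy above the separated molecules at ωB97M-V/def2-TZVP//B3LYP-D3(BJ)/def2-SVP in the gas phase that comes to 16.2 kcal/mol. Against that figure, the blind forecast of 19.0 kcal/mol for the barrier in electronic energy above the separated molecules at ωB97M-V/def2-TZVP//B3LYP-D3(BJ)/def2-SVP in the gas phase lies 2.8 kcal/mol over the calculated value.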